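`CO/[CH:6]=[CH:1]/[CH:2]=[CH2:4].c1cc(C[CH:8]=[O:5])ccn1`

Six atoms make up the ring in which the bonds change: C6, C1, C2, C4, O5 and C8. With these labels, the reaction reads `CO/[CH:6]=[CH:1]/[CH:2]=[CH2:4].c1cc(C[CH:8]=[O:5])ccn1>>CO[C@H:6]1[CH:1]=[CH:2][CH2:4][O:5][C@@H:8]1Cc1ccncc1`. As drawn, from left to right, this step is a hetero-Diels-Alder reaction of a diene with a heterodienophile. Two bonds form, C6-C8 and C4-O5, and the ring closes. C6-C1 and C2-C4 each drop to a single bond, C8-O5 drops to a single bond, and C1-C2 rises to a double bond. The transition state of this path is exo.

How high is that saddle point, and which of its numbers is to be called the barrier? Unless something else is named, barriers are counted from the separated molecules and given in electronic energy, in the gas phase, at ωB97M-V/def2-TZVP//B3LYP-D3(BJ)/def2-SVP. On that count the calculation gives a barrier of 27.3 kcal/mol at ωB97M-V/def2-TZVP//B3LYP-D3(BJ)/def2-SVP in the gas phase, in electronic energy, above the separated molecules.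

What does the vibrational correction do to this figure? Zero-point energy is the energy of vibration that a molecule keeps even in its lowest vibrational state. With this term included, the saddle point stands at a barrier of 29.6 kcal/mol at ωB97M-V/def2-TZVP//B3LYP-D3(BJ)/def2-SVP in the gas phase, in electronic energy with zero-point energy, above the separated molecules.

What about the heat terms? Enthalpy comes next, with a barrier of 28.5 kcal/mol at ωB97M-V/def2-TZVP//B3LYP-D3(BJ)/def2-SVP in the gas phase, in enthalpy, above the separated molecules.

And in free energy? Here the saddle point has a barrier of 43.6 kcal/mol at ωB97M-V/def2-TZVP//B3LYP-D3(BJ)/def2-SVP in the gas phase, in free energy (harmonic, 1 atm), above the separated molecules. Seen as a shift, going from electronic energy to free energy (harmonic, 1 atm) at B3LYP-D3(BJ)/def2-SVP in the gas phase raises the barrier, counted from the separated molecules, by 16.3 kcal/mol.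

Does the handling of the low modes matter? The calculation has a barrier of 44.4 kcal/mol at ωB97M-V/def2-TZVP//B3LYP-D3(BJ)/def2-SVP in the gas phase, in free energy (low modes after Grimme, 1 atm), above the separated molecules.

What remains is the standard state. The harmonic treatment now comes to a barrier of 41.7 kcal/mol at ωB97M-V/def2-TZVP//B3LYP-D3(BJ)/def2-SVP in the gas phase, in free energy (harmonic, 1 M), above the separated molecules. The low-mode treatment comes to a barrier of 42.5 kcal/mol at ωB97M-V/def2-TZVP//B3LYP-D3(BJ)/def2-SVP in the gas phase, in free energy (low modes after Grimme, 1 M), above the separated molecules.

From where is the count taken? The two partners also form a complex, and this minimum at the reactant end of the path is a starting point of its own. From it the calculation gives a barrier of 29.9 kcal/mol at ωB97M-V/def2-TZVP//B3LYP-D3(BJ)/def2-SVP in the gas phase, in electronic energy, above the complex of the two partners. In free energy the same complex gives a barrier of 35.7 kcal/mol at ωB97M-V/def2-TZVP//B3LYP-D3(BJ)/def2-SVP in the gas phase, in free energy (harmonic, 1 M), above the complex of the two partners. How far apart do the two zeros lie? Counted from the complex of the two partners the barrier in electronic energy at B3LYP-D3(BJ)/def2-SVP in the gas phase is 4.9 kcal/mol higher than counted from the separated molecules. The depth of the complex is no sharp number here: in a double-zeta basis close partners borrow each other's basis functions, and that lowers both the complex and the transition state by a few kcal/mol against the separated molecules.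

Where does the step lead? The path ends with a reaction energy of -20.9 kcal/mol at ωB97M-V/def2-TZVP//B3LYP-D3(BJ)/def2-SVP in the gas phase, in electronic energy, between the minima at the two ends of the path. The geometry method shows a reaction energy of -16.9 kcal/mol at B3LYP-D3(BJ)/def2-SVP in the gas phase, in electronic energy, between the minima at the two ends of the path.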